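`C/C=[C:8](N)\[C:7]([OH:4])=[C:2](/N)O`

Which bonds have to be made and broken here: C2-C8 and C7-C8, and what becomes of C7-O4 and C7-C2? You can read them off the drawn reaction: `C/C=[C:8](N)\[C:7]([OH:4])=[C:2](/N)O>>[H]/[O+:4]=[C-:7]\[C:2](N)(O)/[C:8](N)=C\C`. A class here gathers steps in which the same bonds change; in this step a carbon-carbon bond forms, a carbon-carbon bond breaks, a carbon-oxygen single bond becomes a double bond and a carbon-carbon double bond becomes a single bond; its fellow members are steps that start from one molecule, from a public data set, recomputed here. The class takes in which changing bonds share an atom and leaves out all else in a structure; in size the members go up to 10 non-hydrogen atoms.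

What are you looking at on the left? You have an open chain of five carbons with two carbon-carbon double bonds. At one end stands a methyl group, on the carbon that is double-bonded to C8. C8 carries an amino group and is singly bonded to C7. C7 carries the hydroxyl oxygen O4 and is double-bonded to C2, the other end of the chain, which bears an amino group and a hydroxyl group. Now follow the changes. C7-C8 breaks and C2-C8 forms in the same step, while C7-C2 drops to a single bond and C7-O4 rises to a double bond. What is new on the right? C2 now bears four groups: amino, hydroxyl, C7 and C8. C7 has become the end of the chain, bonded to C2 and O4, with a formal negative charge, and O4, with its hydrogen, has a formal positive charge. And where are the reacting atoms at the saddle point? C2, C7 and C8 form a ring of three atoms there, and O4 lies outside it.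

In this class one molecule passes through the saddle point; level, geometries and harmonic frequencies: B3LYP-D3(BJ)/def2-SVP, gas phase; both barriers count from the minimum at the reactant end of the path. The zero-point energy is the vibrational energy left at absolute zero; the saddle point's share less the starting point's is added to the electronic barrier. This step's barrier goes from 68.1 kcal/mol in electronic energy to 66.1 kcal/mol with zero-point energy: by -2.0 kcal/mol. Counted over 65 of the class's steps, the correction has a median of -1.9 kcal/mol; the middle four fifths reach from -2.5 kcal/mol to -1.4 kcal/mol; the step told here lies inside that range. Taking 1.9 kcal/mol off the electronic barrier of each of these steps gave the one with zero-point energy to within 0.6 kcal/mol in at least four cases in five: the margin to keep. 68.1 kcal/mol less 1.9 kcal/mol leaves 66.2 kcal/mol; computed: 66.1 kcal/mol; the gap, 0.1 kcal/mol, lies inside the margin.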